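Let us start with what the forecaster has on the board and what it lacks. It has the two drawn molecules, the product, the list of bonds that change, and the question. It has no energy, no distance and no bond order from any calculation. To fix names, partner A is `N#CC[N:8]=[N+:6]=[N-:5]`, which bears N5, N6 and N8, and partner B is `[CH2:1]=[CH:2]CC(C)C`, which bears C1 and C2. As drawn, N8 carries the cyanomethyl group, N6 is the middle nitrogen and N5 is the free end of the chain. In the alkene C1 is the methylene end, while C2 carries the isobutyl group. The product is a ring of five atoms as drawn, `CC(C)C[C@H:2]1[CH2:1][N:8](CC#N)[N:6]=[N:5]1`. Two new bonds close it: N8-C1 forms and N5-C2 forms. In the drawing C1-C2 drops to a single bond, and so does N6-N8.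

Now the forecast, in brief. The forecaster reasoned that the cyano group would pull the frontier orbitals of the azide down, so that the azide would act as the electrophilic side. It thought that a plainly alkyl-substituted alkene would react sluggishly, and it expected the cyano group to ease the climb only slightly. On the two new bonds, the forecaster expected unequal lengths at the saddle point. It reasoned that N8-C1 would be the shorter one, because the methylene end should be the more open carbon and should carry the larger orbital coefficient. It expected N5-C2 to be the longer one, because the isobutyl group on C2 should get in the way. On the look of the saddle point, the forecaster judged that it would be central, neither near the reactants nor near the product.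

We turn to the optimised saddle point, where the reacting atoms make a ring of five. We begin with the bond to the methylene end, and the structure has an N8-C1 distance of 2.18 Å at the transition state. For this distance, the forecast of 2.15 Å for N8-C1 came out 0.03 Å too short, which counts as a hit. The other new bond reaches the carbon that bears the isobutyl group, and there we find an N5-C2 distance of 2.17 Å. The forecast of 2.35 Å for N5-C2 came out 0.18 Å too long. Side by side, N8-C1 at the transition state, 2.18 Å, and N5-C2, 2.17 Å, are about the same. For scale, the ring once closed shows an N8-C1 distance of 1.46 Å at the product end of the path and an N5-C2 distance of 1.49 Å.

How far along are these bonds? A word on terms before we answer: by bond order is meant the Wiberg bond order in the IAO basis, by charge the IAO charge, at B3LYP-D3(BJ)/def2-SVP. On that measure N8-C1 has covered 32% of the way to its product bond order at the transition state, and N5-C2 has covered 34% of the way to its product bond order. The alkene itself keeps a C1-C2 bond order of 1.57. As to where the saddle point lies along the path, the blind forecast that the transition state would be central does not hold: this is an early transition state.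

That leaves the height of the climb. Our convention for energies: barriers are counted from the complex of the two partners; unless something else is named they are given in electronic energy, in the gas phase, at ωB97M-V/def2-TZVP//B3LYP-D3(BJ)/def2-SVP. What does bending each molecule into its saddle-point shape cost? In the calculation, the electronic distortion energy of partner A at B3LYP-D3(BJ)/def2-SVP in the gas phase, 21.7 kcal/mol, is larger than that of partner B, 6.0 kcal/mol. Against that cost stands an electronic interaction energy of -16.1 kcal/mol between the two distorted partners at the transition state at B3LYP-D3(BJ)/def2-SVP in the gas phase. From the complex upward, we arrive at a barrier in electronic energy above the complex of the two partners at ωB97M-V/def2-TZVP//B3LYP-D3(BJ)/def2-SVP in the gas phase that comes to 21.5 kcal/mol. On this height, the blind forecast of 24.0 kcal/mol for the barrier in electronic energy above the complex of the two partners at ωB97M-V/def2-TZVP//B3LYP-D3(BJ)/def2-SVP in the gas phase came out 2.5 kcal/mol too high.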